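Bonds to make and break, reading `N#CC[B:8](CC#N)[C@@H:9]1[CH:7]=[CH:1][CH:2]=[CH:3]1>>N#CC[B:8](CC#N)[C@H:7]1[CH:9]=[CH:3][CH:2]=[CH:1]1` from left to right: B8-C7 forms and B8-C9 breaks. B8 carries two cyanomethyl arms and stays bonded to both of them on either side of the arrow, so the partner it swaps is a ring carbon: C9 on the left, C7 on the right. C9 and C7 are direct neighbours in the five-membered ring. On the left, C9 is the saturated ring carbon, holding one hydrogen and the boron; on the right, C7 has that role. The double bonds of the ring have to shift too. C9-C3 rises to a double bond and C1-C2 rises to a double bond, while C7-C1 drops to a single bond and C2-C3 drops to a single bond. As drawn, from left to right, this step is a [1,5]-sigmatropic shift of a boryl group around a cyclopentadiene ring. The molecules on the two sides of this step are the same, though atoms have changed places: the step is degenerate.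

The saddle point and the minima on both sides were optimised at B3LYP-D3(BJ)/def2-SVP, and each other level in these notes is a single point on those structures. Open questions for later me: how high is the barrier for taking B8 from C9 over to C7? What number comes out when the level changes and the structures stay put? How far apart are those numbers?

Convention for everything below: unless something else is named, an energy here is an electronic energy at B3LYP-D3(BJ)/def2-SVP in the gas phase, and a barrier is counted from the reactant at its lowest located minimum. The starting point is a barrier of 1.8 kcal/mol in electronic energy above the reactant at its lowest located minimum at B3LYP-D3(BJ)/def2-SVP in the gas phase. Next in line is B3LYP-D3(BJ)/def2-TZVP, the same functional name on another basis set. The single point there gives a barrier of 2.5 kcal/mol in electronic energy above the reactant at its lowest located minimum at B3LYP-D3(BJ)/def2-TZVP//B3LYP-D3(BJ)/def2-SVP in the gas phase. Then comes ωB97M-V/def2-TZVP, a different functional on that basis set. This single point gives a barrier of 1.4 kcal/mol in electronic energy above the reactant at its lowest located minimum at ωB97M-V/def2-TZVP//B3LYP-D3(BJ)/def2-SVP in the gas phase.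

Now right side against left side, level by level, in the same order. The calculation opens with a reaction energy in electronic energy between the separate, relaxed molecules of the two sides at B3LYP-D3(BJ)/def2-SVP in the gas phase that comes to 0.0 kcal/mol. Second comes a reaction energy in electronic energy between the separate, relaxed molecules of the two sides at B3LYP-D3(BJ)/def2-TZVP//B3LYP-D3(BJ)/def2-SVP in the gas phase that comes to 0.0 kcal/mol. Third comes a reaction energy in electronic energy between the separate, relaxed molecules of the two sides at ωB97M-V/def2-TZVP//B3LYP-D3(BJ)/def2-SVP in the gas phase that comes to 0.0 kcal/mol.

Back to the barrier, and to the distance of each single-point level from the level of the structures. Set against B3LYP-D3(BJ)/def2-SVP, B3LYP-D3(BJ)/def2-TZVP//B3LYP-D3(BJ)/def2-SVP moves the barrier, counted from the reactant at its lowest located minimum, by 0.7 kcal/mol, which counts as about the same, both in electronic energy in the gas phase. For the remaining level, set against B3LYP-D3(BJ)/def2-SVP, ωB97M-V/def2-TZVP//B3LYP-D3(BJ)/def2-SVP moves the barrier, counted from the reactant at its lowest located minimum, by 0.4 kcal/mol, which counts as about the same, both in electronic energy in the gas phase.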